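`C1CC[CH:9]=[N+:1]([O-:4])C1.c1coc(C[C:8]#[CH:5])n1`

The bonds to be made are C9-C8 and O4-C5, and none breaks, as drawn in `C1CC[CH:9]=[N+:1]([O-:4])C1.c1coc(C[C:8]#[CH:5])n1>>c1coc(C[C:8]2=[CH:5][O:4][N:1]3CCCC[C@@H:9]32)n1`.

As drawn, from left to right, this step is a 1,3-dipolar cycloaddition of a nitrone to an alkyne.

C9-N1 drops to a single bond, and C5-C8 drops from a triple to a double bond. The product holds a new five-membered ring of C9, C8, C5, O4 and N1, and this ring shares N1 and C9 with the old six-membered ring. The ring with oxygen and nitrogen is joined to C8 through a methylene group. At the transition state the reacting atoms form a ring of five atoms.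

How high is that saddle point, and what does its height become as the kind of energy changes? The setting, unless another is named: electronic energy, ωB97M-V/def2-TZVP//B3LYP-D3(BJ)/def2-SVP, the gas phase, with a barrier measured from the separated molecules. The step has a barrier of 9.9 kcal/mol in electronic energy above the separated molecules at ωB97M-V/def2-TZVP//B3LYP-D3(BJ)/def2-SVP in the gas phase.

What does zero-point energy do to that number? Going from electronic energy to electronic energy with zero-point energy at B3LYP-D3(BJ)/def2-SVP in the gas phase raises the barrier, counted from the separated molecules, by 1.5 kcal/mol. With that term in place, the calculation arrives at a barrier of 11.4 kcal/mol in electronic energy with zero-point energy above the separated molecules at ωB97M-V/def2-TZVP//B3LYP-D3(BJ)/def2-SVP in the gas phase.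

Does enthalpy move the number? Going from electronic energy to enthalpy at B3LYP-D3(BJ)/def2-SVP in the gas phase moves the barrier, counted from the separated molecules, by 1.0 kcal/mol: the two values count as about the same. Enthalpy gives a barrier of 10.9 kcal/mol in enthalpy above the separated molecules at ωB97M-V/def2-TZVP//B3LYP-D3(BJ)/def2-SVP in the gas phase.

What happens on the way to free energy? Going from electronic energy to free energy (harmonic, 1 atm) at B3LYP-D3(BJ)/def2-SVP in the gas phase raises the barrier, counted from the separated molecules, by 14.5 kcal/mol. The harmonic treatment gives a barrier of 24.4 kcal/mol in free energy (harmonic, 1 atm) above the separated molecules at ωB97M-V/def2-TZVP//B3LYP-D3(BJ)/def2-SVP in the gas phase.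

Does the treatment of the low modes change this? Going from electronic energy to free energy (low modes after Grimme, 1 atm) at B3LYP-D3(BJ)/def2-SVP in the gas phase raises the barrier, counted from the separated molecules, by 15.4 kcal/mol. Handled that way, the step has a barrier of 25.3 kcal/mol in free energy (low modes after Grimme, 1 atm) above the separated molecules at ωB97M-V/def2-TZVP//B3LYP-D3(BJ)/def2-SVP in the gas phase.

What remains is the standard state. The standard state of a free energy names the reference at which each species is counted: a fixed pressure for a gas, a fixed concentration for a dissolved species. With the change of reference, the harmonic treatment gives a barrier of 22.6 kcal/mol in free energy (harmonic, 1 M) above the separated molecules at ωB97M-V/def2-TZVP//B3LYP-D3(BJ)/def2-SVP in the gas phase. The low-mode treatment gives a barrier of 23.5 kcal/mol in free energy (low modes after Grimme, 1 M) above the separated molecules at ωB97M-V/def2-TZVP//B3LYP-D3(BJ)/def2-SVP in the gas phase.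

Where does the step lead, once both new bonds stand?

The step has a reaction energy that comes to -40.4 kcal/mol in electronic energy between the minima at the two ends of the path at B3LYP-D3(BJ)/def2-SVP in the gas phase.

The step also has a reaction energy that comes to -43.4 kcal/mol in electronic energy between the minima at the two ends of the path at ωB97M-V/def2-TZVP//B3LYP-D3(BJ)/def2-SVP in the gas phase.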